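What the forecaster could see in this case was limited to the drawn structures, the bonds that change, the level and the medium; no number of the calculation was in view. The reaction as drawn is `C[C:5](C)=[CH:6]N.N[C:8](=O)[CH3:1]>>C[C:5](C)([C@H:6](N)[C:8](N)=O)[CH3:1]`. Partner A is `[CH3:1][C:8](N)=O`, which bears C1 and C8, and partner B is `C[C:5](C)=[CH:6]N`, which bears C5 and C6. In partner A the methyl carbon C1 is joined to the carbonyl carbon C8, which also bears the oxygen and an amino group. In partner B, C5 carries two methyl groups and is double-bonded to C6, which carries an amino group and one hydrogen. Across the step, C1-C8 breaks, C1-C5 and C8-C6 form, and C5-C6 drops to a single bond. The reacting atoms C1, C8, C6 and C5 form a ring of four atoms at the transition state.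

The forecaster pictured C1 being pried off C8 and delivered to C5 while C8 would bond to C6. The forecaster mistook C6 for the nucleophilic end of partner B, which in this enamine is C5, and reasoned that C8 would act as the electrophile of partner A. On that premise it expected C6 and C8 to bond relatively early. The methyl group was thought to face the harder task, since it would have to migrate in a carbanion-like way onto C5. The forecaster judged a migration through a four-membered ring to be orbitally poor. A barrier on the scale of thermal insertions into unactivated carbon-carbon bonds was expected on that account. At the saddle point C8-C6 should be well on its way, and C1-C5 should lag behind it. The forecaster reasoned that the strong bond from methyl to carbonyl would have to be far advanced in breaking before the methyl could reach C5, so the saddle point should sit late along the path.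

The calculation can now be taken item by item. In the calculation, the path has a single stage. Consider the new bond between the carbonyl carbon and C6. C8-C6 comes to rest with C8-C6 at 1.53 Å at the product end of the path, and the optimised saddle point has C8-C6 at 1.61 Å at the transition state. The forecast of 1.95 Å for C8-C6 was 0.34 Å too long. The other new bond joins the methyl carbon to the carbon bearing two methyl groups. Its end point is C1-C5 at 1.54 Å at the product end of the path, and the saddle point has C1-C5 at 2.29 Å at the transition state. The forecast of 2.25 Å for C1-C5 was 0.04 Å too short, which counts as a hit. For the bond between the methyl carbon and the carbonyl carbon, the path has C1-C8 at 1.52 Å at the reactant end of the path and C1-C8 at 1.86 Å at the transition state. C1-C8 at the transition state, 1.86 Å, is longer than C8-C6, 1.61 Å.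

A second measure comes next. By bond order is meant the Wiberg bond order in the IAO basis, by charge the IAO charge, at B3LYP-D3(BJ)/def2-SVP. The saddle point carries a C8-C6 bond order of 0.79 at the transition state, a C1-C5 bond order of 0.28 and a C1-C8 bond order of 0.59. Between the two alkene carbons there stands a C5-C6 bond order of 1.04. C8-C6 stands at 84% of its change in bond order, while C1-C5 stands at 28% of its change in bond order. C1-C8 stands at 40% of its change in bond order. On average the three forming and breaking bonds stand at 50% of their change in bond order. The same structure has a synchronicity of 0.67 at the transition state. The blind forecast that the transition state would be late does not hold: the transition state is central.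

The flow of charge can be read at the same point of the path. Partner B has given up 0.34 e of charge at the transition state, and partner A has taken up 0.34 e of charge at the transition state. C5 carries -0.09 e on C5 at the reactant end of the path and 0.21 e on C5 at the transition state.

There remains the height of the step. Unless something else is named, an energy here is an electronic energy at ωB97M-V/def2-TZVP on geometries from B3LYP-D3(BJ)/def2-SVP in the gas phase, and a barrier is counted from the complex of the two partners. For the frontier orbitals, the gap from the HOMO of partner A to the LUMO of partner B at B3LYP-D3(BJ)/def2-SVP, 8.0 eV, is larger than the gap from the HOMO of partner B to the LUMO of partner A at B3LYP-D3(BJ)/def2-SVP, 5.9 eV. The cost of reaching the saddle point can be split between the two partners and their contact. The 79.4 kcal/mol of electronic energy to distort partner A, the 32.7 kcal/mol of electronic energy to distort partner B and the electronic interaction energy of -31.5 kcal/mol between them add up to the barrier of 80.6 kcal/mol in electronic energy above the separated molecules at B3LYP-D3(BJ)/def2-SVP in the gas phase. The two ends of the path are joined by a reaction energy in electronic energy between the minima at the two ends of the path at ωB97M-V/def2-TZVP//B3LYP-D3(BJ)/def2-SVP in the gas phase that comes to -11.1 kcal/mol. The climb from the complex comes out as a barrier of 90.3 kcal/mol in electronic energy above the complex of the two partners at ωB97M-V/def2-TZVP//B3LYP-D3(BJ)/def2-SVP in the gas phase. The blind forecast of 72.0 kcal/mol for the barrier in electronic energy above the complex of the two partners at ωB97M-V/def2-TZVP//B3LYP-D3(BJ)/def2-SVP in the gas phase was 18.3 kcal/mol too low.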